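In the nitrone `CC(C)(C)[N+:1](=[CH2:4])[O-:9]` the nitrogen N1 carries a tert-butyl group, a double bond to the methylene carbon C4 and a single bond to the formally negative oxygen O9. C4 and O9 are the two ends of the dipole, each one bond from N1. In the alkene `FC(F)(F)[CH:2]=[CH2:7]` the carbon C2 carries a trifluoromethyl group and one hydrogen, while C7 is an unsubstituted methylene end. The reaction on one path, as drawn, is `CC(C)(C)[N+:1](=[CH2:4])[O-:9].FC(F)(F)[CH:2]=[CH2:7]>>CC(C)(C)[N:1]1[CH2:4][CH2:7][C@H:2](C(F)(F)F)[O:9]1`. C4 and O9 each take one alkene carbon, and the product is a five-membered ring holding N1, O9, C4 and both alkene carbons. Whichever alkene carbon goes to which end, the carbon-nitrogen double bond and the alkene double bond each drop to a single bond.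

The fork has two branches. On the endo substituted carbon at oxygen path and the exo substituted carbon at oxygen path, C4-C7 and O9-C2 form, and both paths give `CC(C)(C)[N:1]1[CH2:4][CH2:7][C@H:2](C(F)(F)F)[O:9]1`. There the trifluoromethyl group stands on the ring carbon next to O9. On the endo substituted carbon at carbon path and the exo substituted carbon at carbon path, C4-C2 and O9-C7 form, giving `CC(C)(C)[N:1]1[CH2:4][C@H:2](C(F)(F)F)[CH2:7][O:9]1` and `CC(C)(C)[N:1]1[CH2:4][C@@H:2](C(F)(F)F)[CH2:7][O:9]1`. These products are mirror images, and each path gives both. There the trifluoromethyl group stands on the ring carbon next to C4. Within each branch the two paths make identical bonds and go by the names endo and exo.

From these structures the forecaster reasoned that the tert-butyl group would shelter C4 and leave O9 open, which is probably mistaken, since the group sits on N1, next to both. The forecaster thought that the trifluoromethyl group would polarize the alkene only weakly. It reasoned that O9 would then seek the substituted carbon C2, and that the unsubstituted C7 would approach C4. The paths joining C2 to C4 should then lie above those joining C2 to O9. The forecaster argued that the trifluoromethyl group would offer no pi system to the dipole, and that endo would bring only repulsion. Exo should then lie below endo within each branch. The forecaster expected that the barriers would rise from the exo substituted carbon at oxygen path through the endo substituted carbon at oxygen path and the exo substituted carbon at carbon path to the endo substituted carbon at carbon path.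

Unless the sentence names something else, read every energy as electronic energy at ωB97M-V/def2-TZVP on geometries from B3LYP-D3(BJ)/def2-SVP in the gas phase and every barrier as measured from the separated molecules. Now the order of the four paths. The blind forecast that the barriers would rise in the order the exo substituted carbon at oxygen path, the endo substituted carbon at oxygen path, the exo substituted carbon at carbon path and the endo substituted carbon at carbon path does not hold: in rising order of the barrier in electronic energy above the separated molecules at ωB97M-V/def2-TZVP//B3LYP-D3(BJ)/def2-SVP in the gas phase: the exo substituted carbon at carbon path, 9.0 kcal/mol, and the exo substituted carbon at oxygen path, 9.6 kcal/mol, and the endo substituted carbon at carbon path, 9.9 kcal/mol, about the same; the endo substituted carbon at oxygen path, 12.4 kcal/mol.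

Three comparisons give the gaps. Between the two exo paths, the barrier in electronic energy above the separated molecules at ωB97M-V/def2-TZVP//B3LYP-D3(BJ)/def2-SVP in the gas phase of the exo substituted carbon at oxygen path and that of the exo substituted carbon at carbon path lie 0.6 kcal/mol apart, which counts as about the same. The exo substituted carbon at carbon path and the exo substituted carbon at oxygen path lie too close to name a winner. Within the branch that joins C2 to C4, the barrier in electronic energy above the separated molecules at ωB97M-V/def2-TZVP//B3LYP-D3(BJ)/def2-SVP in the gas phase of the endo substituted carbon at carbon path and that of the exo substituted carbon at carbon path lie 0.9 kcal/mol apart, which counts as about the same. Across the two branches, the barrier in electronic energy above the separated molecules at ωB97M-V/def2-TZVP//B3LYP-D3(BJ)/def2-SVP in the gas phase of the exo substituted carbon at carbon path lies 3.4 kcal/mol below that of the endo substituted carbon at oxygen path.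

What of the ring products themselves? In rising order of the reaction energy in electronic energy between the separate, relaxed molecules of the two sides at ωB97M-V/def2-TZVP//B3LYP-D3(BJ)/def2-SVP in the gas phase: the endo substituted carbon at carbon path, -36.3 kcal/mol, and the exo substituted carbon at carbon path, -36.3 kcal/mol, and the endo substituted carbon at oxygen path, -36.0 kcal/mol, and the exo substituted carbon at oxygen path, -36.0 kcal/mol, about the same.

Each of the four transition states holds a ring of five reacting atoms, and by bond order is meant the Wiberg bond order in the IAO basis, at B3LYP-D3(BJ)/def2-SVP. The two paths that form O9-C2 come next. C4-C7 has covered 45% of the way to its product bond order at the transition state of the endo substituted carbon at oxygen path, and O9-C2 has covered 33% of the way to its product bond order. The two forming bonds have made 39% of their change in bond order on average, and the transition state of the endo substituted carbon at oxygen path is early. Its exo counterpart forms the identical pair of bonds. C4-C7 has covered 44% of the way to its product bond order at the transition state of the exo substituted carbon at oxygen path, and O9-C2 has covered 34% of the way to its product bond order. The two forming bonds have made 39% of their change in bond order on average, and the transition state of the exo substituted carbon at oxygen path is early.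

The two paths that form C4-C2 and O9-C7 are read the same way. C4-C2 has covered 40% of the way to its product bond order at the transition state of the endo substituted carbon at carbon path, and O9-C7 has covered 42% of the way to its product bond order. At the transition state of the endo substituted carbon at carbon path, O9-C7 and C4-C2 are about equally far along. The two forming bonds have made 41% of their change in bond order on average at the transition state of the endo substituted carbon at carbon path, and the transition state of the endo substituted carbon at carbon path is central. The exo path of this branch comes to C4-C2 has covered 39% of the way to its product bond order at the transition state of the exo substituted carbon at carbon path, and O9-C7 has covered 41% of the way to its product bond order. At the transition state of the exo substituted carbon at carbon path, O9-C7 and C4-C2 are about equally far along. The two forming bonds have made 40% of their change in bond order on average at the transition state of the exo substituted carbon at carbon path, and the transition state of the exo substituted carbon at carbon path is central.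

The balance between the two forming bonds can be set side by side across all four paths. In rising order of the synchronicity at the transition state: the endo substituted carbon at oxygen path, 0.85, and the exo substituted carbon at oxygen path, 0.86, about the same; the endo substituted carbon at carbon path, 0.97, and the exo substituted carbon at carbon path, 0.98, about the same.

A second set of barriers comes from the calculations that supplied the geometries. The two paths that join C2 to O9 show a 5.3 kcal/mol barrier in electronic energy above the separated molecules at B3LYP-D3(BJ)/def2-SVP in the gas phase on the endo substituted carbon at oxygen path and a 4.0 kcal/mol barrier in electronic energy above the separated molecules at B3LYP-D3(BJ)/def2-SVP in the gas phase on the exo substituted carbon at oxygen path. The two paths that join C2 to C4 show a 3.6 kcal/mol barrier in electronic energy above the separated molecules at B3LYP-D3(BJ)/def2-SVP in the gas phase on the endo substituted carbon at carbon path and a 3.9 kcal/mol barrier in electronic energy above the separated molecules at B3LYP-D3(BJ)/def2-SVP in the gas phase on the exo substituted carbon at carbon path.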